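In `COc1ccc([N+:5](=[CH2:7])[CH-:9]/[CH:6]=[CH:8]\[CH3:10])cc1`, N5 carries three groups: an aryl ring with a methoxy group para to the nitrogen, the methylene carbon C7 joined by a double bond, and C9, which bears a formal negative charge against the formal positive charge on N5. C9 is bonded to C6, C6 is double-bonded to C8, and C8 holds C10, a methyl carbon that bears H10 and stands cis to C9 across that double bond. C7 holds two hydrogens and is the atom that receives H10 in the reaction as drawn, `COc1ccc([N+:5](=[CH2:7])[CH-:9]/[CH:6]=[CH:8]\[CH3:10])cc1>>COc1ccc([N:5]([CH3:7])/[CH:9]=[CH:6]\[CH:8]=[CH2:10])cc1`.

As drawn, from left to right, this step is a [1,6] shift of hydrogen from a methyl group, cis to the dipole on the far carbon of the vinyl group, to the methylene end of a vinyl azomethine ylide, giving an N-methyl-1-aminodiene.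

The H10-C10 bond breaks and the H10-C7 bond forms. Along the chain, C10-C8 rises to a double bond, C8-C6 drops to a single bond and C6-C9 rises to a double bond, while N5-C7 drops to a single bond. New in the product, `[CH2:10]=[CH:8]/[CH:6]=[CH:9]\[N:5]([CH3:7])c1ccc(OC)cc1`, are the methyl group that C7 now forms on a neutral N5 and the terminal methylene at C10, and the formal charges are gone.

On geometries from B3LYP-D3(BJ)/def2-SVP throughout: electronic energies in the gas phase, with barriers from the reactant at its lowest located minimum. The barrier of this step: 5.5 kcal/mol at B3LYP-D3(BJ)/def2-SVP; 7.7 kcal/mol at ωB97M-V/def2-TZVP; the move, +2.2 kcal/mol. Computed alike, 127 steps of its class show a median move of +2.3 kcal/mol; eight of ten moves range from +1.2 kcal/mol to +3.3 kcal/mol: this step lies inside that span. For a next step of this class computed alike, add the class's median to its barrier at B3LYP-D3(BJ)/def2-SVP and allow 1.1 kcal/mol either way for the barrier at ωB97M-V/def2-TZVP: eight of ten or more of the steps counted came within the allowance. Before anything is added, this step's two barriers stand 2.2 kcal/mol apart; the class's median added gives a sum of 7.8 kcal/mol, 0.1 kcal/mol away: within the allowance. The 127 steps counted include this step.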